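`CC[N:1]=[N+:7]=[N-:3].COC(=O)OC[C:9]#[CH:5]>>CC[n:1]1[n:7][n:3][cH:5][c:9]1COC(=O)OC`

`CC[N:1]=[N+:7]=[N-:3].FC(F)(F)C[C:9]#[CH:5]>>CC[n:1]1[n:7][n:3][cH:5][c:9]1CC(F)(F)F`

The two reactions drawn here belong to one class: read from left to right, each is a 1,3-dipolar cycloaddition of an azide to an alkyne.

Both reactions start from the same azide, ethyl azide, in which an ethyl group is bonded to N1 of the linear chain N1, N7, N3; N7 carries the formal positive charge and N3 the formal negative charge. Both alkynes are terminal, with C5 as the carbon that bears hydrogen and C9 as the inner carbon. In the methoxycarbonyloxy member and the trifluoromethyl member alike, two bonds form: N1-C9 and N3-C5. No bond is drawn as breaking. C9-C5, drawn triple in the alkyne, is a ring bond in the product. The changed group stands on the methylene carbon attached to C9: it lies one carbon away from a reacting atom, and no bond forms to it. In the methoxycarbonyloxy member, this methylene carbon carries the oxygen atom that links it to the methoxycarbonyl unit; in the trifluoromethyl member, it carries the trifluoromethyl group. Each product is a triazole, a five-membered ring of three nitrogen atoms and two carbon atoms. In that ring the ethyl group stands on N1, the methylene carbon with its group stands on C9, and C5 bears hydrogen.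

For either member a barrier is the height above the separated molecules; the geometries come from B3LYP-D3(BJ)/def2-SVP for both levels; the kind of energy and the medium stay the same throughout: electronic energy, in the gas phase; at 1.0 kcal/mol or less a gap counts as too close to call. At B3LYP-D3(BJ)/def2-SVP the barrier is 10.8 kcal/mol for the methoxycarbonyloxy member and 13.3 kcal/mol for the trifluoromethyl member; between the two lies a gap of 2.5 kcal/mol, the methoxycarbonyloxy member being the lower. At B3LYP-D3(BJ)/def2-TZVP, the methoxycarbonyloxy member has a barrier of 15.5 kcal/mol and the trifluoromethyl member one of 17.2 kcal/mol: the two lie 1.7 kcal/mol apart, and the methoxycarbonyloxy member has the lower barrier. Set against B3LYP-D3(BJ)/def2-SVP, B3LYP-D3(BJ)/def2-TZVP moves the methoxycarbonyloxy member's barrier by +4.7 kcal/mol and the trifluoromethyl member's by +3.9 kcal/mol; the gap between the two, counted as the trifluoromethyl member's barrier less the methoxycarbonyloxy member's, changes from +2.5 kcal/mol to +1.7 kcal/mol, by 0.8 kcal/mol. Among 697 counted pairs that 504 reactions of the class form, a gap moves by 0.3 kcal/mol in the median where a barrier moves by 3.9 kcal/mol (sizes alone), and by 0.7 kcal/mol or less in eight pairs of ten; of the 370 pairs with a called gap at B3LYP-D3(BJ)/def2-SVP the order is the same at B3LYP-D3(BJ)/def2-TZVP for 296, the other way round for 1 and too close to call for 73; this pair is one of those counted. If a further pair of this class is in question, the estimate of the gap at B3LYP-D3(BJ)/def2-TZVP is the gap at B3LYP-D3(BJ)/def2-SVP, to within 0.7 kcal/mol in eight cases of ten; the barriers themselves move at least twice as far: 3.9 kcal/mol in the median against 0.3 kcal/mol; the 0.7 kcal/mol comes from the spread of the gaps' moves and says nothing of the error of either level. With 0.8 kcal/mol, the move of this pair's gap lies beyond the allowance of 0.7 kcal/mol; the pair's order holds: the methoxycarbonyloxy member has the lower barrier at B3LYP-D3(BJ)/def2-SVP and at B3LYP-D3(BJ)/def2-TZVP.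

How often such an estimate holds was counted on some computed cases of the class; for further cases it may hold less often.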